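`CC[C:5]#[N+:1][N-:8]C.[CH2:6]=[CH2:3]`

Let us start with what sits on the reacting atoms. C5 carries an ethyl group and is joined to N1 by a triple bond. N8 carries a methyl group and a formal negative charge, while N1 between them bears a formal positive charge. The partner has nothing but hydrogens on C3 and C6. We write the step on the board: `CC[C:5]#[N+:1][N-:8]C.[CH2:6]=[CH2:3]>>CC[C:5]1=[N:1][N:8](C)[CH2:3][CH2:6]1`.

The step drawn here, read from left to right, is a 1,3-dipolar cycloaddition of a nitrile imine to an alkene.

Two bonds form, C5-C6 and N8-C3, and a ring of five atoms closes. C6-C3 drops to a single bond and C5-N1 drops to a double bond.

How high should the barrier be? The forecaster reasoned that this dipole belonged to the more reactive members of its class. It expected the frontier orbitals of the dipole to lie close to those of a simple alkene. The forecaster judged that the alkene would give no electronic push. The forecaster thought the ethyl and methyl groups would add only a slight cost. As for the energy of the whole step, the forecaster reasoned that two new sigma bonds would replace two pi bonds. It expected the charge separation of the linear dipole to be relieved as well. The forecaster concluded that the step would run strongly downhill.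

Now to the energies: unless something else is named, barriers are counted from the separated molecules and given in electronic energy, in the gas phase, at ωB97M-V/def2-TZVP//B3LYP-D3(BJ)/def2-SVP. The calculation finds a barrier that comes to 5.2 kcal/mol above the separated molecules, in electronic energy at ωB97M-V/def2-TZVP//B3LYP-D3(BJ)/def2-SVP in the gas phase. The blind forecast of 12.0 kcal/mol for the barrier in electronic energy above the separated molecules at ωB97M-V/def2-TZVP//B3LYP-D3(BJ)/def2-SVP in the gas phase lies 6.8 kcal/mol over the calculated value.

Next on the board goes a barrier that comes to 6.7 kcal/mol above the separated molecules, in electronic energy with zero-point energy at ωB97M-V/def2-TZVP//B3LYP-D3(BJ)/def2-SVP in the gas phase. For the enthalpy we write a barrier that comes to 5.8 kcal/mol above the separated molecules, in enthalpy at ωB97M-V/def2-TZVP//B3LYP-D3(BJ)/def2-SVP in the gas phase.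

The quantity we turn to now is the one that a rate constant depends on.

Our first free-energy entry is a barrier that comes to 17.5 kcal/mol above the separated molecules, in free energy (harmonic, 1 atm) at ωB97M-V/def2-TZVP//B3LYP-D3(BJ)/def2-SVP in the gas phase. Treating the low modes after Grimme, we have a barrier that comes to 17.6 kcal/mol above the separated molecules, in free energy (low modes after Grimme, 1 atm) at ωB97M-V/def2-TZVP//B3LYP-D3(BJ)/def2-SVP in the gas phase. Switching the standard state, we write a barrier that comes to 15.6 kcal/mol above the separated molecules, in free energy (harmonic, 1 M) at ωB97M-V/def2-TZVP//B3LYP-D3(BJ)/def2-SVP in the gas phase. With both choices applied, the board holds a barrier that comes to 15.7 kcal/mol above the separated molecules, in free energy (low modes after Grimme, 1 M) at ωB97M-V/def2-TZVP//B3LYP-D3(BJ)/def2-SVP in the gas phase.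

Now for where the step leads. We reach a reaction energy that comes to -69.9 kcal/mol between the minima at the two ends of the path, in electronic energy at ωB97M-V/def2-TZVP//B3LYP-D3(BJ)/def2-SVP in the gas phase. We also note a reaction energy that comes to -71.9 kcal/mol between the separate, relaxed molecules of the two sides, in electronic energy at ωB97M-V/def2-TZVP//B3LYP-D3(BJ)/def2-SVP in the gas phase. Beside these we record a reaction energy that comes to -64.0 kcal/mol between the minima at the two ends of the path, in electronic energy at B3LYP-D3(BJ)/def2-SVP in the gas phase. The blind forecast of -55.0 kcal/mol for the reaction energy in electronic energy between the separate, relaxed molecules of the two sides at ωB97M-V/def2-TZVP//B3LYP-D3(BJ)/def2-SVP in the gas phase lies 16.9 kcal/mol over the calculated value.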